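`CC[C:9]#[N+:7][CH-:4]/[C:6](C)=[N:1]/C1CC1`

C9 carries an ethyl group and stands in a triple bond to N7, which bears a formal positive charge. N7 is bonded to C4, a carbon with one hydrogen and a formal negative charge. C4 is joined to C6, which carries a methyl group and a double bond to N1, and N1 carries a cyclopropyl group. The reaction as drawn is `CC[C:9]#[N+:7][CH-:4]/[C:6](C)=[N:1]/C1CC1>>CC[c:9]1[n:7][cH:4][c:6](C)[n:1]1C1CC1`.

The step drawn here, read from left to right, is a ring closure of a C-imidoyl nitrile ylide to an imidazole.

The open chain has N1 and C9 as its two ends, and the new bond C9-N1 closes a five-membered ring. In the drawing, C4-C6 gains double-bond character and C6-N1 drops to a single bond. C9-N7, a triple bond in the reactant, becomes a bond of the ring. The ethyl, methyl and cyclopropyl groups stay on the atoms that carry them, and the product has no formal charges.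

The saddle point of this closure and the minima on both sides were optimised at B3LYP-D3(BJ)/def2-SVP in gas phase. Every other level here is a single point on those structures. How high is the barrier at the level of the geometry? What do the other levels give for the same saddle point, and how far do their values lie from that first one?

Unless something else is named, an energy here is an electronic energy at B3LYP-D3(BJ)/def2-SVP in the gas phase and a barrier is counted from the reactant at its lowest located minimum. For the closure, the level of the geometry yields a barrier of 1.2 kcal/mol at B3LYP-D3(BJ)/def2-SVP in the gas phase, in electronic energy, above the reactant at its lowest located minimum. A single point with the second basis set yields a barrier of 1.6 kcal/mol at B3LYP-D3(BJ)/def2-TZVP//B3LYP-D3(BJ)/def2-SVP in the gas phase, in electronic energy, above the reactant at its lowest located minimum. The remaining single point, with the second functional on the first basis set, returns a barrier of 0.9 kcal/mol at ωB97X-D/def2-SVP//B3LYP-D3(BJ)/def2-SVP in the gas phase, in electronic energy, above the reactant at its lowest located minimum.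

Now the whole step, from the open chain to the closed ring. The level of the geometry assigns it a reaction energy of -57.5 kcal/mol at B3LYP-D3(BJ)/def2-SVP in the gas phase, in electronic energy, between the reactant and the product, each at its lowest located minimum. The single point with the second basis set assigns it a reaction energy of -54.8 kcal/mol at B3LYP-D3(BJ)/def2-TZVP//B3LYP-D3(BJ)/def2-SVP in the gas phase, in electronic energy, between the reactant and the product, each at its lowest located minimum. The single point with the second functional assigns it a reaction energy of -66.7 kcal/mol at ωB97X-D/def2-SVP//B3LYP-D3(BJ)/def2-SVP in the gas phase, in electronic energy, between the reactant and the product, each at its lowest located minimum.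

How far, then, does each barrier lie from the value at the level of the geometry? In electronic energy in the gas phase, the change from B3LYP-D3(BJ)/def2-SVP to B3LYP-D3(BJ)/def2-TZVP//B3LYP-D3(BJ)/def2-SVP moves the barrier, counted from the reactant at its lowest located minimum, by 0.4 kcal/mol: the two values count as about the same. For the remaining level, in electronic energy in the gas phase, the change from B3LYP-D3(BJ)/def2-SVP to ωB97X-D/def2-SVP//B3LYP-D3(BJ)/def2-SVP moves the barrier, counted from the reactant at its lowest located minimum, by 0.3 kcal/mol: the two values count as about the same. Outside that comparison, for steps of this kind the more reliable ωB97M-V/def2-TZVP puts the reaction energy about 10 kcal/mol lower than B3LYP-D3(BJ)/def2-TZVP does, which would make it about -65 kcal/mol for this step.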